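Start with what you can read straight off the drawing. Here are the two molecules: `COC(=O)[N-:1][N+:6](C)=[CH2:7]` and `c1cc(C[C:3]#[CH:9])co1`. What sits on the reacting atoms of the molecule with two nitrogens? N1 carries a formal negative charge and the methyl ester group, N6 carries a formal positive charge and a methyl group, and C7 is a bare methylene end joined to N6 by a double bond. And the alkyne? C3 and C9 are joined by a triple bond. C9 bears a single hydrogen, and C3 bears a methylene link to a furan ring.

You have two ends on each molecule, and that gives you two ways to join them. On the substituted carbon at nitrogen path, C7-C9 and N1-C3 form. Here it is as a reaction: `COC(=O)[N-:1][N+:6](C)=[CH2:7].c1cc(C[C:3]#[CH:9])co1>>COC(=O)[N:1]1[N:6](C)[CH2:7][CH:9]=[C:3]1Cc1ccoc1`. On the substituted carbon at carbon path, C7-C3 and N1-C9 form. Here is that reaction: `COC(=O)[N-:1][N+:6](C)=[CH2:7].c1cc(C[C:3]#[CH:9])co1>>COC(=O)[N:1]1[N:6](C)[CH2:7][C:3](Cc2ccoc2)=[CH:9]1`. On both paths C7-N6 drops to a single bond, and the C3-C9 triple bond becomes a double bond. Each product as drawn holds a five-membered ring.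

What would you expect from the structures alone? The forecaster reasoned that the filled orbital of the nitrogen molecule would meet the empty orbital of the alkyne. It reasoned that the filled orbital would be concentrated on N1 and that the empty orbital would be largest at C9. The forecaster argued that matching those large lobes would put N1 on C9 and C7 on C3. It judged that C3 would sit better against the bare methylene C7 than against N1 with its ester group. The forecaster expected that the substituted carbon at carbon path would have the lower barrier.

What follows is electronic energy at ωB97M-V/def2-TZVP on geometries from B3LYP-D3(BJ)/def2-SVP in the gas phase, with each barrier counted from the separated molecules, wherever nothing else is named. Turning to the two barriers, the blind forecast that the substituted carbon at carbon path would have the lower barrier does not hold: the barrier in electronic energy above the separated molecules at ωB97M-V/def2-TZVP//B3LYP-D3(BJ)/def2-SVP in the gas phase on the substituted carbon at carbon path, 6.0 kcal/mol, and that on the substituted carbon at nitrogen path, 5.3 kcal/mol, are about the same.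

What do the two transition states look like? By bond order is meant the Wiberg bond order in the IAO basis, at B3LYP-D3(BJ)/def2-SVP. Go to the saddle point where C7 meets C9 and N1 meets C3. The optimised structure has 2.25 Å for C7-C9 and 2.36 Å for N1-C3 at the transition state of the substituted carbon at nitrogen path. Now take the other pairing, C7 with C3 and N1 with C9. The structure there has 2.29 Å for C7-C3 and 2.23 Å for N1-C9 at the transition state of the substituted carbon at carbon path.

Put the two barriers side by side. The barrier in electronic energy above the separated molecules at ωB97M-V/def2-TZVP//B3LYP-D3(BJ)/def2-SVP in the gas phase of the substituted carbon at nitrogen path and that of the substituted carbon at carbon path lie 0.7 kcal/mol apart, which counts as about the same. What can you say of the two paths from here? The substituted carbon at nitrogen path and the substituted carbon at carbon path lie too close to name a winner.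

How far have the bonds come at each saddle point? The transition state is early in both paths. The forming bonds give you the figures: the mean share of their change in bond order that the two forming bonds have made at the transition state of the substituted carbon at carbon path, 26%, and that at the transition state of the substituted carbon at nitrogen path, 24%, are about the same. Do the two forming bonds of a path move in step? The synchronicity at the transition state of the substituted carbon at carbon path, 0.93, is larger than that at the transition state of the substituted carbon at nitrogen path, 0.80. For the pair on one path you can say it bond by bond: C7-C3 and N1-C9 are about equally far along at the transition state of the substituted carbon at carbon path.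

What about the far end of each arrow? In each drawn product the double bond of the ring runs between C3 and C9, and N6 keeps its methyl group. The arm on C3 stands next to N1 in one product and next to C7 in the other. For the two sides of each reaction, the reaction energy in electronic energy between the separate, relaxed molecules of the two sides at ωB97M-V/def2-TZVP//B3LYP-D3(BJ)/def2-SVP in the gas phase on the substituted carbon at carbon path, -68.3 kcal/mol, is higher than that on the substituted carbon at nitrogen path, -70.0 kcal/mol. Finally, for you to weigh beside all this, the barrier in electronic energy above the separated molecules at B3LYP-D3(BJ)/def2-SVP in the gas phase on the substituted carbon at carbon path, 0.7 kcal/mol, is higher than that on the substituted carbon at nitrogen path, -0.7 kcal/mol.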